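Both reactions join `[CH:8]#[C:5]OC`, which carries the methoxy group on C5 and a hydrogen on C8, to a ketene that bears an aryl ketone: `[O:9]=[C:10]=[CH:6][C:2](=[O:4])c1c(F)c(F)c(F)c(F)c1F` in the pentafluorophenyl member and `[O:9]=[C:10]=[CH:6][C:2](=[O:4])c1ccc(Cl)cc1` in the 4-chlorophenyl member. In each ketene the chain runs from the carbonyl oxygen O4 through C2 and C6 to the ketene carbon C10, which carries O9. Two bonds form, O4-C5 and C10-C8. The product `CO[c:5]1[cH:8][c:10](=[O:9])[cH:6][c:2](-c2c(F)c(F)c(F)c(F)c2F)[o:4]1` has a six-membered ring, and `CO[c:5]1[cH:8][c:10](=[O:9])[cH:6][c:2](-c2ccc(Cl)cc2)[o:4]1` has the same ring. In the drawn products O4 stands between C2 and C5, and O9 stays on C10. The one change is the aryl group on C2. That atom forms no new bond, but it stands next to O4, which does.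

The forecaster pictured the ketene as the electron-poor partner and the alkyne as the electron-rich one. It reasoned that five fluorines would pull on the chain harder than one chlorine. The forecaster judged that the ortho fluorines would twist the ring away from the carbonyl group but that the inductive pull would remain. A stronger pull should lower the acceptor orbital of the diene and should make C10 more electrophilic. The forecaster expected the pentafluorophenyl member to have the lower barrier and guessed how wide the gap would be.

Barriers are counted from the separated molecules; unless something else is named they are given in electronic energy, in the gas phase, at ωB97M-V/def2-TZVP//B3LYP-D3(BJ)/def2-SVP. The blind forecast that the pentafluorophenyl member would have the lower barrier holds: the barrier in electronic energy above the separated molecules at ωB97M-V/def2-TZVP//B3LYP-D3(BJ)/def2-SVP in the gas phase for the pentafluorophenyl member, 7.7 kcal/mol, is lower than that for the 4-chlorophenyl member, 9.5 kcal/mol. As for the size of the gap, the blind forecast of 2.0 kcal/mol for the gap by which the pentafluorophenyl member would lie below the other, both barriers taken in electronic energy above the separated molecules at ωB97M-V/def2-TZVP//B3LYP-D3(BJ)/def2-SVP in the gas phase, came out 0.2 kcal/mol too large, which counts as a hit. Between the two members, the barrier in electronic energy above the separated molecules at ωB97M-V/def2-TZVP//B3LYP-D3(BJ)/def2-SVP in the gas phase of the 4-chlorophenyl member lies 1.8 kcal/mol above that of the pentafluorophenyl member.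

O4 stands next to the substituted carbon, and the next bond to ask about is O4-C5. Bond orders are Wiberg bond orders in the IAO basis, at B3LYP-D3(BJ)/def2-SVP. The pentafluorophenyl member shows 2.68 Å for O4-C5 and 2.15 Å for C10-C8 at the transition state of the pentafluorophenyl member, and the 4-chlorophenyl member shows 2.66 Å for O4-C5 and 2.11 Å for C10-C8 at the transition state of the 4-chlorophenyl member. The two members are about the same in the O4-C5 distance, the share of its change in bond order that O4-C5 has made and the share of its change in bond order that C10-C8 has made, all at the transition state. Turning to the bond at the other end of the ring, C10-C8 at the transition state of the 4-chlorophenyl member, 2.11 Å, is shorter than that bond at the transition state of the pentafluorophenyl member, 2.15 Å. Within the first member, at the transition state of the pentafluorophenyl member, O4-C5 is less advanced than C10-C8. The second member has its own account: at the transition state of the 4-chlorophenyl member, O4-C5 is less advanced than C10-C8. The transition state is early in both members.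

For the end of the step, the reaction energy in electronic energy between the separate, relaxed molecules of the two sides at ωB97M-V/def2-TZVP//B3LYP-D3(BJ)/def2-SVP in the gas phase for the pentafluorophenyl member, -71.3 kcal/mol, and that for the 4-chlorophenyl member, -70.6 kcal/mol, are about the same. A second pair of barriers closes the comparison: the barrier in electronic energy above the separated molecules at B3LYP-D3(BJ)/def2-SVP in the gas phase for the pentafluorophenyl member, 1.2 kcal/mol, is lower than that for the 4-chlorophenyl member, 2.7 kcal/mol.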